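As drawn, the reactant `[H]/N=[C:4]1\OC[C@@H:8]1[NH2:9]` is a four-membered ring made of C4, C8, a methylene carbon and an oxygen. C4 carries an exocyclic imine nitrogen and is bonded to the ring oxygen. C8 carries a hydrogen and the amino group whose nitrogen is N9. N9 is therefore one atom removed from C4, and the three reacting atoms C4, C8 and N9 make up a ring of three atoms at the transition state. Two bonds change in this step: N9-C4 forms, and C8-C4 breaks. In the product `[H]/N=[C:4]1\OC[CH-:8][NH2+:9]1` the nitrogen has been inserted between the two carbons, so the ring now counts five atoms; N9 is drawn with a positive formal charge and C8 with a negative one.

What would one anticipate from these drawings alone? The forecaster reasoned that the attack of the amino nitrogen on the imine-bearing carbon drives the step, so that the new nitrogen-carbon bond should run in front of the carbon-carbon cleavage. It expected the cleavage to be completed beyond the summit, and it therefore pictured a path with two recognizable stages through a single transition state. The forecaster judged that a carbanion beside a positive nitrogen would have no real stabilization, and that the product should lie high above the reactant. From that it inferred that the transition state would be late, with the nitrogen close to bonded and the carbon-carbon bond stretched. The forecaster thought the cost of the carbanion and of separating charge with no surrounding medium would govern the barrier.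

Two conventions are needed for following the path. For the energies, the level is B3LYP-D3(BJ)/def2-SVP in the gas phase and the energies are given in electronic energy, unless something else is named; a barrier is counted from the minimum at the reactant end of the path. For the bonds, by bond order is meant the Wiberg bond order in the IAO basis, by charge the IAO charge.

On the way up, the thing to look at is the distance between the nitrogen and the imine-bearing carbon, set against the ring bond that must give way: at 27% of the stretch of the path in which the bonds change the electronic energy at B3LYP-D3(BJ)/def2-SVP in the gas phase is 49.7 kcal/mol above the minimum at the reactant end of the path, with N9-C4 at 1.83 Å (bond order 0.26), C8-C4 at 1.59 Å (0.86). The next place to inspect the same two contacts is the summit of the profile, where at 55% of that stretch the energy is 65.2 kcal/mol, with N9-C4 at 1.60 Å (bond order 0.65), C8-C4 at 1.73 Å (0.57). This is also where the saddle point is located: the transition state comes at 55% of the stretch of the path in which the bonds change. The relative progress of the two bonds at that point has its own statement from the calculation: N9-C4 is further along than C8-C4 at the transition state.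

The sequence can be put more sharply by asking where each bond passes the midpoint of its change. For the forming bond, N9-C4 is half changed at 40% of the stretch of the path in which the bonds change. For the breaking bond, C8-C4 is half changed at 62% of that stretch. On the sequence, the blind forecast that N9-C4 would change before C8-C4 along the path holds: along the path N9-C4 changes before C8-C4. On the number of stages, the forecast that the path would run in two stages does not hold: the path runs in one stage. On the location of the saddle point, the forecast that the transition state would be late does not hold: judged by how far the bond changes have come, the transition state is central.

There remains the height of the summit. The calculation gives a barrier of 65.2 kcal/mol in electronic energy above the minimum at the reactant end of the path at B3LYP-D3(BJ)/def2-SVP in the gas phase. A single-point evaluation on the same geometries gives a barrier of 65.8 kcal/mol in electronic energy above the minimum at the reactant end of the path at ωB97M-V/def2-TZVP//B3LYP-D3(BJ)/def2-SVP in the gas phase. As to the estimate made from the structures, the blind forecast of 58.0 kcal/mol for the barrier in electronic energy above the minimum at the reactant end of the path at B3LYP-D3(BJ)/def2-SVP in the gas phase came out 7.2 kcal/mol too low.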